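Two new bonds have to be made in `[CH:3]#[N+:8][NH-:6].C[C:7](C)=[CH:1]CC#N>>C[C:7]1(C)[NH:6][N:8]=[CH:3][C@@H:1]1CC#N`: C3-C1 and N6-C7. Nothing drawn is cut right through. C1-C7 drops to a single bond, and C3-N8, drawn as a triple bond in `[CH:3]#[N+:8][NH-:6]`, stands as a double bond in `C[C:7]1(C)[NH:6][N:8]=[CH:3][C@@H:1]1CC#N`. The plus charge on N8 and the minus charge on N6 are gone from the drawn product. Those two nitrogens stay joined and end up in a five-membered ring with C7, C1 and C3. The two methyl groups stay on C7, and the methylene carrying the cyano group stays on C1. As drawn, from left to right, this step is a 1,3-dipolar cycloaddition of a nitrile imine to an alkene.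

The saddle point and the minima on both sides were optimised at B3LYP-D3(BJ)/def2-SVP, and every other level here is a single point on those same structures. At the saddle point the reacting atoms form a ring of five atoms. What does it cost to reach that point from the separated molecules? How far does the answer depend on the level a chemist happens to read? And how much energy comes out on the way to the product?

For everything that comes next, unless the sentence names something else, read every energy as electronic energy at B3LYP-D3(BJ)/def2-SVP in the gas phase and every barrier as measured from the separated molecules. Start with the dispersion term. In the calculation, at B3LYP-D3(BJ)/def2-SVP, in electronic energy, the D3(BJ) dispersion term lowers the barrier, counted from the separated molecules, by 8.6 kcal/mol. Next comes a change of basis set alone. Set against B3LYP-D3(BJ)/def2-SVP, B3LYP-D3(BJ)/6-31G(d)//B3LYP-D3(BJ)/def2-SVP moves the barrier, counted from the separated molecules, by 0.8 kcal/mol: the two values count as about the same; both barriers are in electronic energy in the gas phase. Then come three levels that change both functional and basis set. For the first of them, set against B3LYP-D3(BJ)/def2-SVP, M06-2X/def2-TZVP//B3LYP-D3(BJ)/def2-SVP raises the barrier, counted from the separated molecules, by 5.0 kcal/mol; both barriers are in electronic energy in the gas phase. For the second, set against B3LYP-D3(BJ)/def2-SVP, ωB97M-V/def2-TZVP//B3LYP-D3(BJ)/def2-SVP raises the barrier, counted from the separated molecules, by 3.8 kcal/mol; both barriers are in electronic energy in the gas phase. And for the third, set against B3LYP-D3(BJ)/def2-SVP, ωB97X-D/6-311+G(d,p)//B3LYP-D3(BJ)/def2-SVP raises the barrier, counted from the separated molecules, by 3.8 kcal/mol; both barriers are in electronic energy in the gas phase.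

Now the barriers themselves, in the same order of levels. Keeping the structures of the saddle point and of the minima on both sides as B3LYP-D3(BJ)/def2-SVP gave them, the barrier in electronic energy above the separated molecules in the gas phase is 4.7 kcal/mol at B3LYP-D3(BJ)/def2-SVP, 13.3 kcal/mol at B3LYP/def2-SVP, 3.9 kcal/mol at B3LYP-D3(BJ)/6-31G(d), 9.7 kcal/mol at M06-2X/def2-TZVP, 8.5 kcal/mol at ωB97M-V/def2-TZVP and 8.5 kcal/mol at ωB97X-D/6-311+G(d,p).

That leaves the other end of the step, the ring product against the two starting molecules. The calculation gives a reaction energy that comes to -63.7 kcal/mol in electronic energy between the separate, relaxed molecules of the two sides at B3LYP-D3(BJ)/def2-SVP in the gas phase, then a reaction energy that comes to -55.6 kcal/mol in electronic energy between the separate, relaxed molecules of the two sides at B3LYP/def2-SVP//B3LYP-D3(BJ)/def2-SVP in the gas phase. Changing the basis set brings a reaction energy that comes to -64.9 kcal/mol in electronic energy between the separate, relaxed molecules of the two sides at B3LYP-D3(BJ)/6-31G(d)//B3LYP-D3(BJ)/def2-SVP in the gas phase. The three remaining levels bring a reaction energy that comes to -65.8 kcal/mol in electronic energy between the separate, relaxed molecules of the two sides at M06-2X/def2-TZVP//B3LYP-D3(BJ)/def2-SVP in the gas phase, a reaction energy that comes to -68.9 kcal/mol in electronic energy between the separate, relaxed molecules of the two sides at ωB97M-V/def2-TZVP//B3LYP-D3(BJ)/def2-SVP in the gas phase and a reaction energy that comes to -69.3 kcal/mol in electronic energy between the separate, relaxed molecules of the two sides at ωB97X-D/6-311+G(d,p)//B3LYP-D3(BJ)/def2-SVP in the gas phase.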